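`O=[C:6]1[CH2:8][C@@H:4](C2CC2)[CH2:3]1`

The drawing puts a carbonyl group on C6, with the methylene carbons C8 and C3 on either side of it, and a cyclopropyl group and one hydrogen on C4: `O=[C:6]1[CH2:8][C@@H:4](C2CC2)[CH2:3]1>>O=[C:6]=[CH2:8].C1CC1[CH:4]=[CH2:3]`. The step drawn here, read from left to right, is a [2+2] cycloreversion of a cyclobutanone to a ketene and an alkene. The reactant `O=[C:6]1[CH2:8][CH:4](C2CC2)[CH2:3]1` has a four-membered ring of C6, C8, C4 and C3, and C4 is not a stereocentre, since its two arms in that ring differ only in their labels. The bond C8-C4 breaks, and the bond C3-C6 breaks. C8-C6 rises to a double bond, which gives the ketene `[CH2:8]=[C:6]=O`, with C6 doubly bound to both oxygen and C8. C4-C3 rises to a double bond, which gives the alkene `[CH2:3]=[CH:4]C1CC1`, with the cyclopropyl group on C4 and a methylene end at C3. This alkene has no stereocentre at C4. All barriers rest on electronic energies from B3LYP-D3(BJ)/def2-SVP; nothing was optimised in a solvent model: the gas-phase geometries are kept, and the energy in such a model is computed on them as they are; as its zero a barrier has the reactant at its lowest located minimum. The barrier of this step is 40.3 kcal/mol in a conductor-like polarizable continuum model of acetonitrile, 41.3 kcal/mol in the SMD (solvation model based on density) continuum model of acetonitrile: the change of model shifts the barrier by +1.0 kcal/mol. Across the 53 steps counted in this class, the median shift of the barrier is +1.1 kcal/mol; eight of ten lie between +0.8 kcal/mol and +1.4 kcal/mol; this step is one of the counted; it lies within that span. If a further step of this class is in question, the estimate of the barrier in the SMD model of acetonitrile is the value in the conductor-like model of acetonitrile plus 1.1 kcal/mol, plus or minus 0.3 kcal/mol, the farthest that the span runs from its median; the margin speaks of the shift alone and leaves open whether either model is right. For the step at hand, 40.3 kcal/mol plus 1.1 kcal/mol gives 41.4 kcal/mol, and the calculation in the SMD model of acetonitrile has 41.3 kcal/mol, so that 0.1 kcal/mol lies between the two, inside the margin; had nothing been added, 1.0 kcal/mol would lie between the two.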